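`C/[C:6](=[CH:7]/[CH:5]=[N:3]/c1ccoc1)[O:1][SiH:9](C)C`

N3-Si9 has to be made and O1-Si9 has to be broken: `C/[C:6](=[CH:7]/[CH:5]=[N:3]/c1ccoc1)[O:1][SiH:9](C)C>>C[C:6](/[CH:7]=[CH:5]\[N:3](c1ccoc1)[SiH:9](C)C)=[O:1]`. As drawn, from left to right, this step is a 1,5-shift of a silyl group from oxygen to nitrogen. The reactant is an open chain of five atoms: O1 is singly bonded to C6, C6 is double-bonded to C7, C7 is singly bonded to C5, and C5 is double-bonded to N3. O1 and N3 are the two ends of that chain, and Si9 is bonded to O1. Si9 carries one hydrogen and two methyl groups. C6 also bears a methyl group, C5 and C7 each bear one hydrogen, and N3 bears a furan ring, attached at a carbon that is not bonded to the ring oxygen. In the product, N3 bears Si9, C5 and the furan ring, each through a single bond. C6-O1 rises to a double bond, which makes C6 a methyl ketone carbon. C7-C6 drops to a single bond, C5-C7 rises to a double bond, and N3-C5 drops to a single bond. The new C5-C7 double bond is drawn cis, with C6 and N3 on the same side. Geometries from B3LYP-D3(BJ)/def2-SVP; on them electronic energies in the gas phase, barriers from the reactant at its lowest located minimum. This step's barrier reads 6.2 kcal/mol at M06-2X/def2-TZVP and 4.9 kcal/mol at ωB97M-V/def2-TZVP, a move by -1.3 kcal/mol. Among the 64 steps of its class computed alike the median move is -1.2 kcal/mol; between -1.8 kcal/mol and -0.7 kcal/mol lie eight of ten: this step lies inside that span. Take the barrier at M06-2X/def2-TZVP of a next step computed alike and add the median of its class; the barrier at ωB97M-V/def2-TZVP should lie within 0.6 kcal/mol of that: eight of ten or more of the counted steps lay inside. This step itself: 6.2 kcal/mol at M06-2X/def2-TZVP against 4.9 kcal/mol at ωB97M-V/def2-TZVP, 1.3 kcal/mol apart; with the median added 5.0 kcal/mol, 0.1 kcal/mol apart: within the allowance. This step is itself among the 64 steps counted.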